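`C[CH:8]=[N+:5]=[N-:6].CO[C:3](C)=[CH2:4]`

Five atoms make up the ring in which the bonds change, C8, N5, N6, C4 and C3, and I want to see them drawn: `C[CH:8]=[N+:5]=[N-:6].CO[C:3](C)=[CH2:4]>>CO[C@:3]1(C)[C@H:8](C)[N:5]=[N:6][CH2:4]1`.

The step drawn here, read from left to right, is a 1,3-dipolar cycloaddition of a diazo compound to an alkene.

On the left sits `C[CH:8]=[N+:5]=[N-:6]`. Its carbon C8 carries a methyl group and one hydrogen and is drawn double to N5, which holds the formal plus charge. N5 is drawn double to the end nitrogen N6, which holds the formal minus charge. The partner is `[CH2:4]=[C:3](C)OC`. Its C3 carries a methoxy group and a methyl group and is drawn double to C4, a methylene end.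

Reading across to `CO[C@@:3]1(C)[CH2:4][N:6]=[N:5][C@H:8]1C`, two bonds form: C8-C3 and N6-C4. That closes a ring of five atoms, with C3 joined to C8, C8 to N5, N5 to N6, N6 to C4 and C4 back to C3. C8-N5 drops to a single bond, and C3-C4 drops to a single bond. N5-N6 is drawn double on both sides. The methoxy and methyl groups stay on C3 and the other methyl group stays on C8, so both of these ring carbons end up with four different groups.

What remains open is where the transition state stands on the path, how high it is, and how the two new bonds look along the way. Energies are given in electronic energy at B3LYP-D3(BJ)/def2-SVP in the gas phase and a barrier is counted from the complex of the two partners, unless something else is named. By bond order is meant the Wiberg bond order in the IAO basis, by charge the IAO charge.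

Look at C8-C3 and N6-C4 on the climb. The point at 24% of the stretch of the path in which the bonds change has an electronic energy at B3LYP-D3(BJ)/def2-SVP in the gas phase of 20.0 kcal/mol above the complex of the two partners, with 2.39 Å for C8-C3 (bond order 0.18), 2.38 Å for N6-C4 (0.17).

Where does the transition state lie on this stretch? 40% of the stretch of the path in which the bonds change lies before the transition state. How far have the bond changes come there? Judged by how far the bond changes have come at the transition state, 36% on average (under 40% early, over 60% late), the transition state is early; the per cent of the stretch says where it lies on the way, which is another measure. How high is that transition state? The calculation finds a barrier that comes to 22.9 kcal/mol in electronic energy above the complex of the two partners at B3LYP-D3(BJ)/def2-SVP in the gas phase. Beside it stands a barrier that comes to 25.1 kcal/mol in electronic energy above the complex of the two partners at ωB97M-V/def2-TZVP//B3LYP-D3(BJ)/def2-SVP in the gas phase. The path has a single stage.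

Now look again at C8-C3 and N6-C4, this time on the descent. The point at 99% of the stretch of the path in which the bonds change has an electronic energy at B3LYP-D3(BJ)/def2-SVP in the gas phase of 13.6 kcal/mol below the complex of the two partners, with 1.63 Å for C8-C3 (bond order 0.91), 1.63 Å for N6-C4 (0.92).

At 99% of that stretch the path is not yet at its end: the energy there lies 8.5 kcal/mol above the minimum at the product end of the path. The step comes out with a reaction energy of -22.1 kcal/mol in electronic energy between the minima at the two ends of the path at B3LYP-D3(BJ)/def2-SVP in the gas phase. On the same geometries the more reliable ωB97M-V/def2-TZVP gives this step a reaction energy of -30.1 kcal/mol.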